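`C[N:6]=[N+:8]=[N-:7].C/[CH:4]=[CH:2]\OC(F)(F)F`

Put a different group on C2 of the alkene: what does that do to the barrier of this ring closure with methyl azide, and what does it do to the two new bonds at the transition state? Start with the trifluoromethoxy member, drawn with its labels: `C[N:6]=[N+:8]=[N-:7].C/[CH:4]=[CH:2]\OC(F)(F)F>>C[N:6]1[N:8]=[N:7][C@H:2](OC(F)(F)F)[C@@H:4]1C`. The azide is `C[N:6]=[N+:8]=[N-:7]`: N6 carries the methyl group, N8 stands in the middle and N7 is the free end. It adds across C4 and C2 of `C/[CH:4]=[CH:2]\OC(F)(F)F`. N6-C4 and N7-C2 form in the same step, C4-C2 and N6-N8 drop to single bonds, and the reacting atoms make a ring of five atoms. The propanoyl member runs the same way, with the propanoyl group on C2 in place of the trifluoromethoxy group: `CCC(=O)/[CH:2]=[CH:4]\C`. The change therefore sits directly on an atom that gains a bond. C4, the other alkene carbon, keeps its methyl group in both members.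

Two questions are open. How far apart are the two barriers? And what happens to each forming distance?

Convention for these notes: the level is ωB97M-V/def2-TZVP//B3LYP-D3(BJ)/def2-SVP in the gas phase, the energies are given in electronic energy and a barrier is counted from the separated molecules, unless something else is named. In the calculation, going from the propanoyl member to the trifluoromethoxy member raises the barrier in electronic energy above the separated molecules at ωB97M-V/def2-TZVP//B3LYP-D3(BJ)/def2-SVP in the gas phase by 6.5 kcal/mol, from 15.9 kcal/mol to 22.4 kcal/mol.

Now the transition states. The changed group stands on C2. The bond to look at now is N7-C2. In the optimised structures, N7-C2 at the transition state of the propanoyl member, 2.23 Å, is longer than that bond at the transition state of the trifluoromethoxy member, 2.14 Å. Then the bond at the methyl-bearing carbon, N6-C4: here N6-C4 at the transition state of the trifluoromethoxy member, 2.15 Å, is longer than that bond at the transition state of the propanoyl member, 2.07 Å. Inside each member, N6-C4 at the transition state of the propanoyl member, 2.07 Å, is shorter than N7-C2, 2.23 Å, while N6-C4 at the transition state of the trifluoromethoxy member, 2.15 Å, and N7-C2, 2.14 Å, are about the same.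

Next, how far each bond has come, and here the bond orders are of Wiberg's kind, in the IAO basis, at B3LYP-D3(BJ)/def2-SVP. Across the pair, the two members are about the same in the share of its change in bond order that N6-C4 has made and the share of its change in bond order that N7-C2 has made, all at the transition state. For the trifluoromethoxy member on its own, at the transition state of the trifluoromethoxy member, N7-C2 and N6-C4 are about equally far along. As for the position on the path, the transition state is early in both members.

Where does the step end? For the two ring products, the reaction energy in electronic energy between the separate, relaxed molecules of the two sides at ωB97M-V/def2-TZVP//B3LYP-D3(BJ)/def2-SVP in the gas phase for the propanoyl member, -31.0 kcal/mol, and that for the trifluoromethoxy member, -31.5 kcal/mol, are about the same. A second look at the barriers, with the geometry method alone: the barrier in electronic energy above the separated molecules at B3LYP-D3(BJ)/def2-SVP in the gas phase for the propanoyl member, 10.3 kcal/mol, is lower than that for the trifluoromethoxy member, 16.5 kcal/mol.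

Does the N7-C2 distance at the transition state go along with the barrier here?

In this pair the lower barrier in electronic energy above the separated molecules at ωB97M-V/def2-TZVP//B3LYP-D3(BJ)/def2-SVP in the gas phase goes with the longer N7-C2 distance at the transition state.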